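Start with what sits around the reacting carbons in `c1([c:1]c(OC[CH:8]=[CH2:7])cc(c1)O)CSCCNC(=O)c1c(cccc1Cl)Cl>>[CH:8]1COc2cc(cc(CSCCNC(=O)c3c(Cl)cccc3Cl)[c:1]2[CH2:7]1)O`. C1 is a ring carbon with an open valence, and it lies between the ring carbon bearing the allyl ether oxygen and the ring carbon bearing the methylene of the thioether arm. C7 is the terminal methylene carbon of the allyl group. C8 is the inner alkene carbon, joined to the methylene next to the ether oxygen. The new bond C7-C1 forms, C7-C8 drops to a single bond, and the unpaired electron is drawn on C8 in the product.

In kind, the step is an attack of an aryl radical on an allyl group that makes a six-membered ring.

The forecaster reasoned that an aryl radical would be very reactive, because its unpaired electron would sit in an orbital with strong s character. It expected the closure to release a lot of energy, because a strong bond to a saturated carbon would replace a pi bond. The transition state should be early and the barrier small. The forecaster thought that the tether would have to twist to bring the alkene over C1, and that this penalty would count only modestly. It reasoned that an early addition should show a long forming C7-C1 bond at the transition state.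

How far apart do C7 and C1 stand at the top of the climb? The calculation finds C7-C1 measuring 2.30 Å in the transition structure, alongside a C7-C8 distance of 1.35 Å in the transition structure. The forecast of 2.30 Å for C7-C1 proved right to the printed digit. For reference, the allyl double bond has C7-C8 of length 1.32 Å in the path's first minimum. The new ring then shows C7-C1 of length 1.51 Å at the product end of the path and a C7-C8 distance of 1.48 Å at the product end of the path.

Now the height of the climb. The scale is gas-phase electronic energy, from the starting minimum. A neural network potential named OrbMol v2 gave both energies and geometries. The calculation puts the step at a barrier that comes to 9.4 kcal/mol. On the height, the blind guess of 7.0 kcal/mol for the barrier lay 2.4 kcal/mol too low. The energy balance of the step is a reaction energy of -37.0 kcal/mol from one end of the path to the other. The path was traced from one initial conformer. The potential was trained to match ωB97M-V in def2-TZVPD.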